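Start with the reactant `CC[C:1](=[CH2:7])[N:6](C)/[N:5]=[N:8]\[H]`. C1 carries an ethyl group and is double-bonded to the methylene carbon C7. C1 is also joined to N6, which bears a methyl group and the two-nitrogen chain N5 and N8. The outer nitrogen N8 holds the hydrogen H8. The products are the imine `CC/[C:1]([CH3:7])=[N:6]\C` and dinitrogen `[N:8]#[N:5]`.

Comparing the two sides shows what has to happen. H8 leaves nitrogen, so N8-H8 breaks. It ends up on the methylene carbon, so C7-H8 forms and C7 becomes a methyl group. The link between the amine nitrogen and the chain goes as well: N6-N5 breaks. Within the carbon frame, C1-C7 drops to a single bond and N6-C1 rises to a double bond, while in the departing chain N5-N8 rises to a triple bond. Counting round from H8 through N8, N5, N6, C1 and C7 gives six atoms, and at the saddle point these reacting atoms form a ring of six.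

The saddle point and the minima on both sides of it were optimised at B3LYP-D3(BJ)/def2-SVP. The other two levels are single points on those geometries. How high is the climb to this saddle point? How does the number move when the level is changed? How does the energy released change with the level?

One convention comes before any number: energies are given in electronic energy at B3LYP-D3(BJ)/def2-SVP in the gas phase, unless something else is named, and a barrier is counted from the minimum at the reactant end of the path.

For the barriers, the barrier in electronic energy above the minimum at the reactant end of the path in the gas phase, always with the saddle point and the minima on both sides as optimised at B3LYP-D3(BJ)/def2-SVP, comes to 5.9 kcal/mol at B3LYP-D3(BJ)/def2-SVP, 6.2 kcal/mol at B3LYP/def2-SVP and 7.2 kcal/mol at M06-2X/def2-TZVP.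

The reaction energies go in the same order of levels. At the geometry's own level the calculation gives a reaction energy of -59.9 kcal/mol in electronic energy between the minima at the two ends of the path at B3LYP-D3(BJ)/def2-SVP in the gas phase. Next the calculation gives a reaction energy of -61.5 kcal/mol in electronic energy between the minima at the two ends of the path at B3LYP/def2-SVP//B3LYP-D3(BJ)/def2-SVP in the gas phase. For the third level the calculation gives a reaction energy of -68.6 kcal/mol in electronic energy between the minima at the two ends of the path at M06-2X/def2-TZVP//B3LYP-D3(BJ)/def2-SVP in the gas phase.

That leaves the shifts of the barrier against the geometry's own level. According to the calculation, in electronic energy in the gas phase, the change from B3LYP-D3(BJ)/def2-SVP to B3LYP/def2-SVP//B3LYP-D3(BJ)/def2-SVP moves the barrier, counted from the minimum at the reactant end of the path, by 0.3 kcal/mol, which counts as about the same. For the other level the calculation finds that, in electronic energy in the gas phase, the change from B3LYP-D3(BJ)/def2-SVP to M06-2X/def2-TZVP//B3LYP-D3(BJ)/def2-SVP raises the barrier, counted from the minimum at the reactant end of the path, by 1.3 kcal/mol.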